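Which bonds change in the step `CC(C)[C:2]([C:4]1=[C:6]([CH3:9])CCCC1)=[O:1]>>CC(C)/[C:2](=[C:4]1\CCCC[C:6]1=[CH2:9])[OH:1]`, and how high is its barrier? The bond to be made is H9-O1, and the bond to be broken is H9-C9. The step drawn here, read from left to right, is a [1,5] sigmatropic shift of hydrogen from a methyl group, cis to the carbonyl group, to the oxygen of an enone or enal, giving a dienol. The reactant `[CH3:9][C:6]1=[C:4]([C:2](=[O:1])C(C)C)CCCC1` is a cyclohexene: a ring of six carbons with its double bond between C4 and C6, and four methylene groups linking C6 back to C4. C6 bears the methyl carbon C9, and H9 is one of the three hydrogens on C9. C4 bears the ketone carbon C2, which carries the carbonyl oxygen O1 and an isopropyl group. The chain through C9, C6, C4, C2 and O1 links the carbon that gives up H9 to the oxygen that takes it. In the product `[CH2:9]=[C:6]1CCCC/[C:4]1=[C:2](/[OH:1])C(C)C`, C9-C6 rises to a double bond, which makes C9 a methylene end on the ring. C4-C2 rises to a double bond outside the ring, and C6-C4 drops to a single bond. C2-O1 drops to a single bond, and O1 is now a hydroxyl oxygen bearing the former H9. Both barriers are electronic energies in the gas phase, counted from the reactant at its lowest located minimum, on geometries from B3LYP-D3(BJ)/def2-SVP. 29.8 kcal/mol at B3LYP-D3(BJ)/def2-SVP, 33.6 kcal/mol at ωB97M-V/def2-TZVP: this step's barrier moves by +3.8 kcal/mol between the two. The moves of 225 steps computed alike in its class have the median +2.9 kcal/mol; eight of ten are found in the span from +2.1 kcal/mol to +3.7 kcal/mol: this step lies over the upper end of that span. For a next step of this class computed alike, add the class's median to its barrier at B3LYP-D3(BJ)/def2-SVP and allow 0.8 kcal/mol either way for the barrier at ωB97M-V/def2-TZVP: it held in eight of ten or more of these steps. This step's own barriers, 29.8 kcal/mol at B3LYP-D3(BJ)/def2-SVP and 33.6 kcal/mol at ωB97M-V/def2-TZVP, differ by 3.8 kcal/mol; the median puts the sum at 32.7 kcal/mol, a distance of 0.9 kcal/mol: outside the allowance. The 225 steps counted include this step.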